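I look at the drawn structures: `c1c(C(=O)NC[C:6]#[CH:8])ccc(NC(c2cc(OCc3ccccc3)c(OC)cc2)=O)c1.C1CC([N:5]=[N+:1]=[N-:4])CCC1>>c1cc(ccc1C(=O)NC[c:6]1[cH:8][n:5](C2CCCCC2)[n:1][n:4]1)NC(=O)c1ccc(c(c1)OCc1ccccc1)OC`. On the left I see two molecules. The substrate ends in a triple bond between C6 and C8, with a methylene group on C6 and a hydrogen on C8. The cyclohexyl azide has the chain N5, N1, N4, with the cyclohexyl ring on N5. On the right the two molecules are one, joined through a five-membered ring. I count two new bonds: C8-N5 forms and C6-N4 forms.

In kind, the step is a cycloaddition of an azide to a terminal alkyne that gives the 1,4-triazole.

What could be said from the drawing? The forecaster was given the drawings, the bonds that change, the method and the questions, and no number. The forecaster reasoned that the methylene group and the amide nitrogen would insulate the triple bond from the aromatic part. It thought the alkyne would behave like a simple alkyl-substituted acetylene. The forecaster reasoned that both partners would have to bend substantially, and that the distortion cost would be high. It also expected part of the stabilisation of the bound partners to be lost at the saddle point. For the two new bonds, the forecaster judged that C8-N5 would be somewhat further advanced, and that C6-N4 would be the longer of the two. It argued that the substitution at C6 would favour this, and that the usual behaviour of the internal azide end would favour it too. It guessed a figure for the barrier and a length for each forming bond.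

Now I want the numbers. Coordinates and energies were obtained with a neural network potential named OrbMol v2. The potential imitates ωB97M-V with def2-TZVPD. Geometries and energies both carry a correction from a small network trained on like steps at the potential's target DFT level. Throughout, energies are gas-phase electronic energy, counted from the two partners' complex.

How high is the climb? The calculation finds an activation barrier of 29.0 kcal/mol. The blind guess of 23.0 kcal/mol for the barrier ended up 6.0 kcal/mol too low. For the whole step I note a reaction energy that comes to -67.1 kcal/mol between the path's two minima. Just one starting conformer and arrangement of the partners was followed.

Next I go to the saddle point and take its bonds one group at a time. Here bond orders (Wiberg) and charges come from GFN2-xTB. I begin with the alkyne, which shows a C8-C6 bond order of 2.58 in the transition state. Then I move to the azide chain, with an N5-N1 bond order of 1.47 and an N1-N4 bond order of 2.07. The forming bonds come next, with a C8-N5 bond order of 0.28 and a C6-N4 bond order of 0.27.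

Now the distances. I take the bond to the terminal carbon and commit to its number. The optimised saddle point has C8-N5 at 2.10 Å. The guess of 2.08 Å for C8-N5 lay 0.02 Å too short. The product has C8-N5 at 1.35 Å at the path's product end, and the same structure has C6-N4 measuring 1.36 Å at the path's end.

One distance remains. At the transition state I read C6-N4 measuring 2.17 Å at the transition state. The guess of 2.20 Å for C6-N4 lay 0.03 Å too long.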